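Start with what sits on the reacting atoms in `C[C:6](=[CH2:7])/[C:2](C)=[N:9]/N`. C7 is a terminal methylene carbon, double-bonded to C6, and C6 carries a methyl group. C6 is joined by a single bond to C2, which carries a second methyl group and is double-bonded to N9. N9 bears an amino group. The four atoms C7, C6, C2 and N9 make one unbroken chain of alternating double and single bonds, with carbon at one end and nitrogen at the other.

The product `C[C:6]1=[C:2](C)[N:9](N)[CH2:7]1` is a four-membered ring built from those same four atoms. C7-N9 forms and closes the ring. C6-C7 drops to a single bond, C2-C6 rises to a double bond, and C2-N9 drops to a single bond. Both methyl groups end up on the ring alkene, and the amino group stays on the ring nitrogen.

A forecaster who saw only these drawings treated the step as an electrocyclic closure of a butadiene-type chain. The two chain ends would have to twist in the same sense to meet, which the forecaster expected to be an awkward and costly motion. The methyl groups were expected to be mostly spectators, their effects roughly cancelling. The amino group was expected to help the new bond a little by making the nitrogen lone pair available, though it should leave the cost of the closing motion unchanged. From this the forecaster expected a high barrier, of the size typical for the all-carbon closure. Closing an open chain to a small ring should also cost energy overall, the forecaster reasoned, and so the transition state should lie late, looking like the ring. For a late transition state leading to a carbon-nitrogen single bond, the forecaster expected a forming distance somewhat shorter than in the all-carbon case.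

Now the calculation, at B3LYP-D3(BJ)/def2-SVP in the gas phase. On the course of the closure, the path runs in one stage. The saddle point has a single imaginary frequency of 457i cm-1, and C7-N9 makes up 100% of the motion in the imaginary mode. The geometry there shows C7-N9 at 2.02 Å at the transition state, against C7-N9 at 1.51 Å at the product end of the path. How much of a bond is that? This level gives a Wiberg bond order (IAO basis) of 0.57 for C7-N9 at the transition state, and C7-N9 has come 56% of the way from its reactant to its product Wiberg bond order. The three bonds of the chain have shifted as well: the calculation finds a Wiberg bond order (IAO basis) of 1.28 for C6-C7, a Wiberg bond order (IAO basis) of 1.50 for C2-C6 and a Wiberg bond order (IAO basis) of 1.29 for C2-N9.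

Then the energies. The climb comes out as a barrier of 39.8 kcal/mol in electronic energy above the minimum at the reactant end of the path, and the ring closure as a whole has a reaction energy of 19.7 kcal/mol in electronic energy.

That leaves the three guesses, taken one at a time. On the energy: the forecast of 45.0 kcal/mol for the barrier in electronic energy came out 5.2 kcal/mol too high. On where the saddle point sits along the path: the blind forecast that the transition state would be late does not hold: the transition state is central. On the distance: the blind forecast of 2.02 Å for C7-N9 at the transition state came out exactly right, which counts as a hit.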